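The bonds to make stand on the board: `FC(F)[C:7]#[N+:6][CH2-:1].[CH2:8]=[O:5]>>FC(F)[C:7]1=[N:6][CH2:1][O:5][CH2:8]1`. C7-C8 forms and C1-O5 forms, and C8-O5 drops to a single bond and C7-N6 to a double bond in the same step. C7 carries the difluoromethyl group. N6 bears a formal positive charge and C1 a formal negative charge, and the product `FC(F)[C:7]1=[N:6][CH2:1][O:5][CH2:8]1` carries neither. C7 and C1 are both joined to N6, and C8 is joined to O5, so a ring closes. That ring is five-membered. The step drawn here, read from left to right, is a 1,3-dipolar cycloaddition of a nitrile ylide to a carbonyl group.

Now we want a height for the saddle point of this step, and we notice that the word barrier covers several numbers. Which number do we mean when we say it? How far does it travel when we change the kind of energy? How far when we change the level on the same geometries? And what does the medium do to it?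

We fix our reference for the whole board: the setting, unless another is named: electronic energy, ωB97M-V/def2-TZVP//B3LYP-D3(BJ)/def2-SVP, the gas phase, with a barrier measured from the complex of the two partners. In that setting the calculation gives a barrier that comes to 4.9 kcal/mol above the complex of the two partners, in electronic energy at ωB97M-V/def2-TZVP//B3LYP-D3(BJ)/def2-SVP in the gas phase.

Now we walk through the kinds of energy, one at a time. With the zero-point energy in, we reach a barrier that comes to 5.7 kcal/mol above the complex of the two partners, in electronic energy with zero-point energy at ωB97M-V/def2-TZVP//B3LYP-D3(BJ)/def2-SVP in the gas phase. Next on the ladder comes a barrier that comes to 4.6 kcal/mol above the complex of the two partners, in enthalpy at ωB97M-V/def2-TZVP//B3LYP-D3(BJ)/def2-SVP in the gas phase. Then we write down a barrier that comes to 7.8 kcal/mol above the complex of the two partners, in free energy (harmonic, 1 atm) at ωB97M-V/def2-TZVP//B3LYP-D3(BJ)/def2-SVP in the gas phase. With the other standard state, the board carries a barrier that comes to 7.8 kcal/mol above the complex of the two partners, in free energy (harmonic, 1 M) at ωB97M-V/def2-TZVP//B3LYP-D3(BJ)/def2-SVP in the gas phase.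

The treatment of low modes after Grimme gives each vibration an entropy between that of a harmonic oscillator and that of a free rotor, the softer the vibration the nearer to the rotor, and it leaves zero-point energy and enthalpy harmonic. With that treatment, the calculation arrives at a barrier that comes to 7.0 kcal/mol above the complex of the two partners, in free energy (low modes after Grimme, 1 atm) at ωB97M-V/def2-TZVP//B3LYP-D3(BJ)/def2-SVP in the gas phase. Changing the standard state once again, we write a barrier that comes to 7.0 kcal/mol above the complex of the two partners, in free energy (low modes after Grimme, 1 M) at ωB97M-V/def2-TZVP//B3LYP-D3(BJ)/def2-SVP in the gas phase. We also make one check at the level of the geometries themselves: at B3LYP-D3(BJ)/def2-SVP in the gas phase, free energy (harmonic, 1 atm) in place of electronic energy raises the barrier, counted from the complex of the two partners, by 2.9 kcal/mol. Likewise, at B3LYP-D3(BJ)/def2-SVP in the gas phase, free energy (low modes after Grimme, 1 atm) in place of electronic energy raises the barrier, counted from the complex of the two partners, by 2.1 kcal/mol.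

Now we return to the bare electronic energy and change only the method and the basis. Keeping the structures of the saddle point and of the minima on both sides as B3LYP-D3(BJ)/def2-SVP gave them, the barrier in electronic energy above the complex of the two partners in the gas phase is 3.7 kcal/mol at B3LYP-D3(BJ)/def2-SVP, 4.2 kcal/mol at B3LYP-D3(BJ)/def2-TZVP, 4.2 kcal/mol at M06-2X/6-31G(d), 5.4 kcal/mol at M06-2X/def2-TZVP and 4.9 kcal/mol at ωB97M-V/def2-TZVP. We set each of these against the level of the geometries, one at a time. Beginning with the same functional, from B3LYP-D3(BJ)/def2-SVP to B3LYP-D3(BJ)/def2-TZVP//B3LYP-D3(BJ)/def2-SVP the barrier, counted from the complex of the two partners, moves by 0.5 kcal/mol: the two values count as about the same; both barriers are in electronic energy in the gas phase. Taking the next one, from B3LYP-D3(BJ)/def2-SVP to M06-2X/6-31G(d)//B3LYP-D3(BJ)/def2-SVP the barrier, counted from the complex of the two partners, moves by 0.5 kcal/mol: the two values count as about the same; both barriers are in electronic energy in the gas phase. Taking the third, from B3LYP-D3(BJ)/def2-SVP to M06-2X/def2-TZVP//B3LYP-D3(BJ)/def2-SVP the barrier, counted from the complex of the two partners, rises by 1.7 kcal/mol; both barriers are in electronic energy in the gas phase.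

The medium comes at the end, and we try the continuum models in turn. To start, going from the gas phase to a conductor-like polarizable continuum model of acetonitrile at B3LYP-D3(BJ)/def2-SVP, in electronic energy, lowers the barrier, counted from the complex of the two partners, by 1.3 kcal/mol. Then, going from the gas phase to the SMD (solvation model based on density) continuum model of acetonitrile at B3LYP-D3(BJ)/def2-SVP, in electronic energy, moves the barrier, counted from the complex of the two partners, by 0.9 kcal/mol: the two values count as about the same. Next, going from the gas phase to a conductor-like polarizable continuum model of toluene at B3LYP-D3(BJ)/def2-SVP, in electronic energy, moves the barrier, counted from the complex of the two partners, by 0.7 kcal/mol: the two values count as about the same. Finally, going from the gas phase to the SMD (solvation model based on density) continuum model of toluene at B3LYP-D3(BJ)/def2-SVP, in electronic energy, moves the barrier, counted from the complex of the two partners, by 0.2 kcal/mol: the two values count as about the same.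

Where does the step lead? The step has a reaction energy that comes to -55.8 kcal/mol between the minima at the two ends of the path, in electronic energy at B3LYP-D3(BJ)/def2-SVP in the gas phase. It shows a reaction energy that comes to -62.0 kcal/mol between the minima at the two ends of the path, in electronic energy at ωB97M-V/def2-TZVP//B3LYP-D3(BJ)/def2-SVP in the gas phase.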